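`C[CH:8]=[N+:4]=[N-:3].CC(=O)c1ccc(C[C:6]#[CH:7])cc1`

Both reactions start from the same dipole, `C[CH:8]=[N+:4]=[N-:3]`, whose carbon C8 bears a methyl group and a hydrogen, with formal charges on N4 and N3. Its partner in each case is a terminal alkyne: C7 bears a hydrogen, and C6 bears a methylene group. The reaction of the 4-acetylphenyl member is drawn as `C[CH:8]=[N+:4]=[N-:3].CC(=O)c1ccc(C[C:6]#[CH:7])cc1>>CC(=O)c1ccc(C[C:6]2=[CH:7][C@H:8](C)[N:4]=[N:3]2)cc1`, and that of the trimethylsiloxy member as `C[CH:8]=[N+:4]=[N-:3].C[Si](C)(C)OC[C:6]#[CH:7]>>C[Si](C)(C)OC[C:6]1=[CH:7][C@@H:8](C)[N:4]=[N:3]1`. In both, C8-C7 forms and N3-C6 forms, and the drawn product holds a five-membered ring of C6, C7, C8, N4 and N3.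

The one change stands on the methylene carbon. In the 4-acetylphenyl member, that carbon carries a benzene ring with an acetyl group para to it; in the trimethylsiloxy member, it carries an oxygen linked to a silicon with three methyl groups. The varied group therefore sits on no reacting atom but on a neighbour of one.

From the structures alone the forecaster reasoned that a group one saturated carbon removed from the reacting pi bond could act on it only weakly. It expected a nucleophilic dipole to meet a lower barrier on a more electron-poor alkyne. The forecaster judged the pull of the two groups to be similar and small. It argued that the aryl ring and carbonyl should hold the diazo partner more firmly in the complex, and that this should offset the slight electronic advantage of the 4-acetylphenyl member. The two barriers should therefore come out about the same.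

Unless something else is named, barriers are counted from the complex of the two partners and given in electronic energy, in the gas phase, at ωB97M-V/def2-TZVP//B3LYP-D3(BJ)/def2-SVP. The blind forecast that the two barriers would come out about the same does not hold: the barrier in electronic energy above the complex of the two partners at ωB97M-V/def2-TZVP//B3LYP-D3(BJ)/def2-SVP in the gas phase for the 4-acetylphenyl member, 20.1 kcal/mol, is higher than that for the trimethylsiloxy member, 15.6 kcal/mol. On the size of the difference, the blind forecast of 0.5 kcal/mol for the gap between the two barriers in electronic energy above the complex of the two partners at ωB97M-V/def2-TZVP//B3LYP-D3(BJ)/def2-SVP in the gas phase came out 4.0 kcal/mol too small. In the calculation, the barrier in electronic energy above the complex of the two partners at ωB97M-V/def2-TZVP//B3LYP-D3(BJ)/def2-SVP in the gas phase of the 4-acetylphenyl member lies 4.5 kcal/mol above that of the trimethylsiloxy member.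

Now the transition states. The bond orders are of Wiberg's kind, in the IAO basis, at B3LYP-D3(BJ)/def2-SVP. The varied group is attached through its methylene to C6. The bonds to ask about are N3-C6 at that carbon and then C8-C7 at the terminal carbon. How far has each come? Along the path, the transition state is early in both members. Bond by bond, the two members are about the same in the mean share of their change in bond order that the two forming bonds have made, the share of its change in bond order that C8-C7 has made, the share of its change in bond order that N3-C6 has made and the synchronicity, all at the transition state.

The step ends at the drawn ring. At the product end, the reaction energy in electronic energy between the minima at the two ends of the path at ωB97M-V/def2-TZVP//B3LYP-D3(BJ)/def2-SVP in the gas phase for the 4-acetylphenyl member, -53.9 kcal/mol, is higher than that for the trimethylsiloxy member, -57.6 kcal/mol. Finally, the level used for the geometries comes with an 18.6 kcal/mol barrier in electronic energy above the complex of the two partners at B3LYP-D3(BJ)/def2-SVP in the gas phase for the 4-acetylphenyl member, and beside it stands a 13.9 kcal/mol barrier in electronic energy above the complex of the two partners at B3LYP-D3(BJ)/def2-SVP in the gas phase for the trimethylsiloxy member.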